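The groups around the reacting atoms can be read off the drawing: `COC(=O)OC[CH:9]=[O+:4][BH3-:8]>>COC(=O)OC[CH2:9][O:4][BH2:8]`. On the left, O4 is double-bonded to C9 and carries a formal positive charge. O4 is also bonded to B8, which carries a formal negative charge and holds three hydrogens, H8 among them. C9 holds one hydrogen and a methylene group, and that methylene is joined through an oxygen to a carbonate group capped by a methyl group.

Which bonds have to change? H8-C9 forms and B8-H8 breaks, while the C9-O4 double bond drops to a single bond. On the right, B8 keeps two hydrogens, and neither O4 nor B8 carries a formal charge.

As drawn, from left to right, this step is a hydride shift from boron to carbon in the Lewis adduct of a borane and a carbonyl compound.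

What might one foresee from these structures alone? The forecaster reasoned that this step should be fast from an adduct that already stands formed. It thought that the methylene bearing the carbonate oxygen should make C9 somewhat more electrophilic. It expected that group to bring the barrier down a little. The forecaster pictured B8-H8 as stretched at the saddle point. It expected H8-C9 to be still long there, with the hydrogen having to travel across to C9. The forecaster judged B8-H8 to be the weaker and more polarizable bond. It concluded that B8-H8 should be further along than H8-C9.

What does the saddle point look like? The optimised structure has a single imaginary frequency of 290i cm-1, and of the stretching of the two forming and breaking bonds in the imaginary mode, H8-C9 makes up 99%. Its two reacting distances come to 2.03 Å for H8-C9 and 1.25 Å for B8-H8 at the transition state. As yardsticks, the calculation offers B8-H8 at 1.22 Å at the reactant end of the path and H8-C9 at 1.10 Å at the product end of the path. Turning to the carbon side, the blind forecast of 1.40 Å for H8-C9 at the transition state is 0.63 Å shorter than the calculated value. The forecast of 1.38 Å for B8-H8 is 0.13 Å longer than the calculated value.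

The next question needs a measure: by bond order is meant the Wiberg bond order in the IAO basis, by charge the IAO charge, at B3LYP-D3(BJ)/def2-SVP. How far has each bond come at the saddle point? H8-C9 stands at 8% of its change in bond order at the transition state, and B8-H8 stands at 13% of its change in bond order. The blind forecast that B8-H8 would be further along than H8-C9 at the transition state does not hold: B8-H8 and H8-C9 are about equally far along at the transition state. The two bonds to H8 show an H8-C9 bond order of 0.08 at the transition state and a B8-H8 bond order of 0.85. Around the oxygen, the optimised structure has a C9-O4 bond order of 1.51 and a B8-O4 bond order of 0.56.

Where does this point lie between the two ends? The saddle point is early, and the path has a single stage.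

How high is the saddle point, then? For the energies, the level is ωB97M-V/def2-TZVP//B3LYP-D3(BJ)/def2-SVP in the gas phase and the energies are given in free energy (low modes after Grimme, 1 atm), unless something else is named; a barrier is counted from the minimum at the reactant end of the path. The climb from the adduct comes out as a barrier in free energy (low modes after Grimme, 1 atm) above the minimum at the reactant end of the path at ωB97M-V/def2-TZVP//B3LYP-D3(BJ)/def2-SVP in the gas phase that comes to 12.2 kcal/mol. The blind forecast of 12.0 kcal/mol for the barrier in free energy (low modes after Grimme, 1 atm) above the minimum at the reactant end of the path at ωB97M-V/def2-TZVP//B3LYP-D3(BJ)/def2-SVP in the gas phase lies 0.2 kcal/mol under the calculated value and counts as a hit.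

Where does the step end? The calculation closes the path with a reaction energy of -37.9 kcal/mol in free energy (low modes after Grimme, 1 atm) between the minima at the two ends of the path at ωB97M-V/def2-TZVP//B3LYP-D3(BJ)/def2-SVP in the gas phase.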